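The forecaster thought of polarity on first seeing the two reacting molecules. The reaction as drawn is `c1ccc([CH:5]=[N+:7]=[N-:3])cc1.C[C:1]#[C:2]C=O>>C[C:1]1=[C:2](C=O)[N:3]=[N:7][C@@H:5]1c1ccccc1`. The step drawn here, read from left to right, is a 1,3-dipolar cycloaddition of a diazo compound to an alkyne. Partner A is `[N-:3]=[N+:7]=[CH:5]c1ccccc1`, which bears N3, C5 and N7, and partner B is `C[C:1]#[C:2]C=O`, which bears C1 and C2. Partner A carries a phenyl ring and one hydrogen on C5, and its chain runs from C5 through N7 to the terminal nitrogen N3. Partner B has a methyl group on C1 and a formyl group on C2. Two bonds form, C5-C1 and N3-C2, and they close a five-membered ring that contains the two adjacent nitrogens N3 and N7. C5-N7 drops to a single bond, and the triple bond C1-C2 becomes the double bond of the ring.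

The forecaster reasoned that C5 should be the nucleophilic end of the dipole. It assumed, probably mistakenly, that the phenyl group would raise the electron density on that carbon; a phenyl group tends instead to draw density from a diazo carbon by delocalization. It also thought that the same group would stabilize the partial positive charge developing on the diazo fragment. The forecaster argued that the formyl group would make the remote carbon C1 the electrophilic site. C2 was thought to become a stabilized anionic center once C1 came under attack. Pairing C5 with C1 and N3 with C2 should therefore match nucleophile with electrophile. The forecaster judged the two partners to be polarized in complementary directions, and it reasoned from this polarity and from what it took to be an activated dipole to a figure for the barrier. The forecaster inferred an early transition state from that barrier and from a strongly exothermic ring closure. Both forming bonds should then be long at the saddle point, and N3-C2 should be the longer of the two.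

For the energetics, energies are given in electronic energy at PBE0-D3(BJ)/def2-TZVP//B3LYP-D3(BJ)/def2-SVP in the gas phase, unless something else is named, and a barrier is counted from the separated molecules. Over the step as a whole, the calculation arrives at a reaction energy in electronic energy between the separate, relaxed molecules of the two sides at PBE0-D3(BJ)/def2-TZVP//B3LYP-D3(BJ)/def2-SVP in the gas phase that comes to -56.4 kcal/mol. The height of the barrier comes next. Keeping the structures of the saddle point and of the minima on both sides as B3LYP-D3(BJ)/def2-SVP gave them, the barrier in electronic energy above the separated molecules in the gas phase is 9.7 kcal/mol at B3LYP-D3(BJ)/def2-SVP, 7.6 kcal/mol at B3LYP-D3(BJ)/6-31G(d), 14.7 kcal/mol at M06-2X/def2-TZVP, 12.7 kcal/mol at ωB97M-V/def2-TZVP and 10.0 kcal/mol at PBE0-D3(BJ)/def2-TZVP. The blind forecast of 10.0 kcal/mol for the barrier in electronic energy above the separated molecules at PBE0-D3(BJ)/def2-TZVP//B3LYP-D3(BJ)/def2-SVP in the gas phase was exactly right, which counts as a hit. A further question is what a surrounding medium does to the barrier. Going from the gas phase to the SMD (solvation model based on density) continuum model of acetonitrile at B3LYP-D3(BJ)/def2-SVP, in electronic energy, moves the barrier, counted from the separated molecules, by 0.1 kcal/mol, which counts as about the same, and going from the gas phase to the SMD (solvation model based on density) continuum model of toluene at B3LYP-D3(BJ)/def2-SVP, in electronic energy, moves the barrier, counted from the separated molecules, by 0.6 kcal/mol, which counts as about the same.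

The geometry of the saddle point is the next thing to inspect. Between the two carbons, the optimised structure has C5-C1 measuring 2.11 Å at the transition state, and the forecast of 2.25 Å for C5-C1 was 0.14 Å too long, which counts as a hit. In the ring, this contact settles with C5-C1 measuring 1.50 Å at the product end of the path. The nitrogen end of the new ring is the other contact to inspect. There the computed structure shows N3-C2 measuring 2.43 Å at the transition state; the forecast of 2.75 Å for N3-C2 was 0.32 Å too long. The finished ring then has N3-C2 measuring 1.44 Å at the product end of the path.

Turning to the electrons, charges are IAO charges and bond orders are Wiberg bond orders in the IAO basis, at B3LYP-D3(BJ)/def2-SVP. Between the two molecules, partner A has given up 0.18 e of charge at the transition state, and partner B has taken up 0.18 e of charge at the transition state. Partner A has C5 with a charge of -0.23 e at the reactant end of the path and C5 with a charge of -0.11 e at the transition state. Its terminal nitrogen appears as N3 with a charge of -0.12 e at the reactant end of the path and N3 with a charge of -0.06 e at the transition state. In partner B, the carbon bearing the methyl group appears as C1 with a charge of 0.04 e at the reactant end of the path and C1 with a charge of -0.03 e at the transition state. The carbon bearing the formyl group appears as C2 with a charge of -0.12 e at the reactant end of the path and C2 with a charge of -0.13 e at the transition state.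

The bonds themselves remain. The new contacts at the saddle point show a C5-C1 bond order of 0.37 and an N3-C2 bond order of 0.20. The bonds of the starting molecules show a C5-N7 bond order of 1.22, a C1-C2 bond order of 2.39 and an N3-N7 bond order of 2.34. C5-C1 stands at 37% of its change in bond order, and N3-C2 stands at 19% of its change in bond order. Along the path the bonds change in one stage. At the transition state, C5-C1 is further along than N3-C2. The two forming bonds have made 28% of their change in bond order on average at the transition state, and the blind forecast that the transition state would be early holds: the saddle point is early.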